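The first thought on seeing the two structures would be of which atoms must meet. The reaction as drawn is `COC[N:6]=[N+:9]=[N-:4].FC(F)(F)OC[C:1]#[CH:8]>>COC[n:6]1[n:9][n:4][cH:8][c:1]1COC(F)(F)F`. The step drawn here, read from left to right, is a 1,3-dipolar cycloaddition of an azide to an alkyne. Partner A is `COC[N:6]=[N+:9]=[N-:4]`, which bears N4, N6 and N9, and partner B is `[CH:8]#[C:1]COC(F)(F)F`, which bears C1 and C8. In partner A the chain of N6, N9 and N4 hangs on a methylene carbon that leads on to a methoxy group, with N6 as the substituted end and N4 as the free end. In partner B the triple bond joins C1 and C8; C1 carries the trifluoromethoxymethyl group and C8 carries a hydrogen. The drawing has two new bonds, N6-C1 and N4-C8. The product holds a ring of five atoms.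

The forecaster judged neither molecule to be activated. It reasoned that the alkoxymethyl group on the azide would donate only weakly through its saturated carbon. The forecaster thought the inductive pull of the trifluoromethoxymethyl group would be weakened by the intervening carbon. It reasoned that no metal and no strong pairing of orbitals would assist the step. The two substituents would stand next to each other on the forming ring, and that contact should add a little to the barrier. The forecaster mistook N4 for the more nucleophilic nitrogen, which in an azide is the substituted one, N6, and expected C8 to be the more electrophilic carbon. On the forecaster's premise, N4-C8 should be the shorter partial bond, and N6-C1 should be the longer one, since it would join the two substituted centres. Both partial bonds should stay long beside the final ring bonds, and the forecaster reasoned that marked bending and orbital overlap would already be needed. The forecaster concluded that the transition state would be central.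

In the calculation, the path runs in one stage. The optimised saddle point has an N6-C1 distance of 2.20 Å at the transition state; the forecast of 2.26 Å for N6-C1 is 0.06 Å longer than the calculated value and counts as a hit. The same structure has an N4-C8 distance of 2.13 Å; the forecast of 2.12 Å for N4-C8 is 0.01 Å shorter than the calculated value and counts as a hit. Set side by side, N6-C1 at the transition state, 2.20 Å, is longer than N4-C8, 2.13 Å. The ring of the product carries an N6-C1 distance of 1.37 Å at the product end of the path and an N4-C8 distance of 1.36 Å.

Charges are IAO charges and bond orders are Wiberg bond orders in the IAO basis, at B3LYP-D3(BJ)/def2-SVP. The two new bonds stand at N6-C1 with a bond order of 0.27 at the transition state and N4-C8 with a bond order of 0.32. The azide chain shows N9-N4 with a bond order of 2.12, and the triple bond shows C1-C8 with a bond order of 2.52. N6-C1 has covered 22% of the way to its product bond order, and N4-C8 has covered 24% of the way to its product bond order. The two forming bonds have made 23% of their change in bond order on average, and at the transition state, N4-C8 and N6-C1 are about equally far along. The blind forecast that the transition state would be central does not hold: the saddle point is early. The two molecules at this point carry a net charge of 0.01 e on partner A at the transition state and a net charge of -0.01 e on partner B at the transition state. Atom by atom, the calculation has N6 with a charge of -0.33 e at the reactant end of the path and N6 with a charge of -0.23 e at the transition state. The free end of the azide chain has N4 with a charge of -0.19 e at the reactant end of the path and N4 with a charge of -0.15 e at the transition state.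

For the energies, the setting, unless another is named: electronic energy with zero-point energy, ωB97M-V/def2-TZVP//B3LYP-D3(BJ)/def2-SVP, the gas phase, with a barrier measured from the complex of the two partners. Bringing the two molecules into their saddle-point shapes has a price: the electronic distortion energy of partner B at B3LYP-D3(BJ)/def2-SVP in the gas phase, 8.7 kcal/mol, is smaller than that of partner A, 18.2 kcal/mol. Against that stands an electronic interaction energy of -17.3 kcal/mol between the two distorted partners at the transition state at B3LYP-D3(BJ)/def2-SVP in the gas phase. Of the two pairings of frontier orbitals, the gap from the HOMO of partner B to the LUMO of partner A at B3LYP-D3(BJ)/def2-SVP, 7.1 eV, is smaller than the gap from the HOMO of partner A to the LUMO of partner B at B3LYP-D3(BJ)/def2-SVP, 7.4 eV. Between the two ends of the step lies a -64.1 kcal/mol reaction energy at ωB97M-V/def2-TZVP//B3LYP-D3(BJ)/def2-SVP in the gas phase, in electronic energy with zero-point energy, between the minima at the two ends of the path. A first figure for the climb is a 9.5 kcal/mol barrier at B3LYP-D3(BJ)/def2-SVP in the gas phase, in electronic energy, above the separated molecules. Next comes a 22.7 kcal/mol barrier at ωB97M-V/def2-TZVP//B3LYP-D3(BJ)/def2-SVP in the gas phase, in electronic energy with zero-point energy, above the complex of the two partners. The blind forecast of 25.0 kcal/mol for the barrier in electronic energy with zero-point energy above the complex of the two partners at ωB97M-V/def2-TZVP//B3LYP-D3(BJ)/def2-SVP in the gas phase lies 2.3 kcal/mol over the calculated value.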